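The forecaster saw the drawn structures, the list of bonds that change, and the level and medium of the calculation. It saw no energy, no distance and no bond order. The reactant `C[CH:9]([CH3:3])[C@@H:6](N)[CH:1]=O` carries an aldehyde carbon C1 on C6, which also bears the amino group, and C6 is joined to C9, which bears two methyl groups, one of them C3. The products are `C/[CH:9]=[CH:6]\N` and `O=[CH:1][CH3:3]`. As drawn, C3-C1 forms, C6-C1 breaks and C9-C3 breaks, while C6-C9 rises to a double bond. The reacting atoms C3, C9, C6 and C1 make up a ring of four atoms at the transition state.

From this the forecaster reasoned that the step is the shift of a methyl carbon across a small ring, coupled to the cleavage of a carbon-carbon bond. It argued that a carbon atom should migrate with greater difficulty than a hydrogen atom would. The forecaster pictured the migrating carbon as bound in part to both of its partners at once, and it thought that the overlap across the small ring would be weak. The amino group and the carbonyl oxygen were expected to help, yet the forecaster judged that this help would leave the cost of the migration in place. On these considerations it expected a barrier of unusual height for a thermal step. For the geometry, the forecaster expected the methyl carbon to stand roughly midway between its old and its new partner. Both partial bonds should then be long, and the new one was expected to be somewhat longer than the breaking one. The forecaster assumed that the overall change would cost or release little energy and that the bond changes would advance at a common pace. It concluded from this that the transition state would be central.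

The geometry of the saddle point comes before the energy. For the bond to the aldehyde carbon, the optimised structure has C3-C1 measuring 1.91 Å at the transition state, against C3-C1 measuring 1.50 Å at the product end of the path. The blind forecast of 2.15 Å for C3-C1 at the transition state is 0.24 Å longer than the calculated value. The bond that the methyl carbon leaves starts as C9-C3 measuring 1.53 Å at the reactant end of the path, and the saddle point shows C9-C3 measuring 2.27 Å at the transition state. On this second distance, the forecast of 2.10 Å for C9-C3 is 0.17 Å shorter than the calculated value. The third bond of the ring is found as C6-C1 measuring 1.52 Å at the reactant end of the path and as C6-C1 measuring 1.64 Å at the transition state.

The height of the step needs a convention: the level is ωB97M-V/def2-TZVP//B3LYP-D3(BJ)/def2-SVP in the gas phase and the energies are given in electronic energy, unless something else is named; a barrier is counted from the minimum at the reactant end of the path. The calculation gives an 86.4 kcal/mol barrier in electronic energy above the minimum at the reactant end of the path at ωB97M-V/def2-TZVP//B3LYP-D3(BJ)/def2-SVP in the gas phase. The blind forecast of 75.0 kcal/mol for the barrier in electronic energy above the minimum at the reactant end of the path at ωB97M-V/def2-TZVP//B3LYP-D3(BJ)/def2-SVP in the gas phase lies 11.4 kcal/mol under the calculated value. Across the step it also finds a reaction energy in electronic energy between the minima at the two ends of the path at ωB97M-V/def2-TZVP//B3LYP-D3(BJ)/def2-SVP in the gas phase that comes to 14.1 kcal/mol. At this level and between these minima, the overall change costs more energy than the forecaster assumed.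

What remains is where the saddle point stands along the bond changes. Here by bond order is meant the Wiberg bond order in the IAO basis, by charge the IAO charge, at B3LYP-D3(BJ)/def2-SVP. Bond by bond, C9-C3 has made 70% of its change in bond order at the transition state, C3-C1 has made 54% of its change in bond order, and C6-C1 has made 24% of its change in bond order. The forecaster's assumption that the bond changes would advance at a common pace does not hold. In the calculation, on average the three forming and breaking bonds stand at 49% of their change in bond order. As to the position of the saddle point, the blind forecast that the transition state would be central holds: the saddle point is central.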